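Two bonds are at stake in `Fc1cccc(-[c:8]2[cH:4][cH:9][c:11]([O:7][CH2:1][CH:2]=[CH2:13])[cH:3][cH:12]2)c1`: C9-C13 forms and O7-C1 breaks. C9 is the ring carbon next to C11, the carbon that bears O7, and C13 is the terminal methylene carbon of the allyl chain. The fluorophenyl ring stands on C8, across the ring from C11. As drawn, the step is `Fc1cccc(-[c:8]2[cH:4][cH:9][c:11]([O:7][CH2:1][CH:2]=[CH2:13])[cH:3][cH:12]2)c1>>Fc1cccc([C:8]2=[CH:4][C@H:9]([CH2:13][CH:2]=[CH2:1])[C:11](=[O:7])[CH:3]=[CH:12]2)c1`.

What else has to change in the drawing? C11-O7 rises to a double bond, C1-C2 rises to a double bond, and C2-C13 drops to a single bond. In the ring, C9-C11 and C9-C4 drop to single bonds, and C4-C8 rises to a double bond. The allyl chain ends up turned end for end: in the product, C13 is the chain carbon bonded to C9, and C1 is the terminal methylene carbon. C9 keeps its hydrogen and now carries the chain, and the ring has become a ketone.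

Is there only one way through? Both paths start from `[CH2:13]=[CH:2][CH2:1][O:7][c:11]1[cH:9][cH:4][c:8](-c2cccc(F)c2)[cH:12][cH:3]1` and change the same bonds, and they go by two names. The six atoms O7, C1, C2, C13, C9 and C11 form a ring at the transition state, and that ring has the shape of a chair on one path and of a boat on the other. The chair path ends at `[CH2:1]=[CH:2][CH2:13][C@H:9]1[CH:4]=[C:8](c2cccc(F)c2)[CH:12]=[CH:3][C:11]1=[O:7]` and the boat path at `[CH2:1]=[CH:2][CH2:13][C@@H:9]1[CH:4]=[C:8](c2cccc(F)c2)C=C[C:11]1=[O:7]`. These two drawings are mirror images, and the configuration drawn at C9 is arbitrary: each path gives both enantiomers.

How high is each barrier, and which of the two shapes has the lower one? The level is ωB97M-V/def2-TZVP//B3LYP-D3(BJ)/def2-SVP in the gas phase and the energies are given in electronic energy, unless something else is named; a barrier is counted from the reactant at its lowest located minimum. Setting the two saddle points side by side, from the boat path to the chair path the barrier in electronic energy above the reactant at its lowest located minimum at ωB97M-V/def2-TZVP//B3LYP-D3(BJ)/def2-SVP in the gas phase goes down by 4.8 kcal/mol, from 45.3 kcal/mol to 40.5 kcal/mol. With both barriers in hand, the chair path is favoured over the boat path, of the paths computed.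

How far has each of the two drawn bonds come at its saddle point? The measure here is the change in bond order. Charges are IAO charges and bond orders are Wiberg bond orders in the IAO basis, at B3LYP-D3(BJ)/def2-SVP. Turning to the boat shape, at the boat transition state, C9-C13 is less advanced than O7-C1. Turning to the chair shape, at the chair transition state, C9-C13 is less advanced than O7-C1.

Where does each saddle point stand between reactant and product? The transition state is central in both paths.

Do the paths part in how the bond changes and the charges stand at the saddle point? The two paths are about the same in the share of its change in bond order that C9-C13 has made, the share of its change in bond order that O7-C1 has made, the charge on C9, the charge on O7, the charge on C1 and the charge on C13, all at the transition state.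

And what of the ends of the two paths? Each path comes to the same ketone: the reaction energy in electronic energy between the separate, relaxed molecules of the two sides at ωB97M-V/def2-TZVP//B3LYP-D3(BJ)/def2-SVP in the gas phase on the boat path, 9.7 kcal/mol, and that on the chair path, 9.7 kcal/mol, are about the same.

A second look at the two saddle points closes the comparison: the barrier in electronic energy above the reactant at its lowest located minimum at B3LYP-D3(BJ)/def2-SVP in the gas phase on the chair path, 34.6 kcal/mol, is lower than that on the boat path, 38.1 kcal/mol.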